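`C[CH:1]=[O:4].C/[CH:8]=[C:6](/C)N`

The bonds C6-C1, C8-O4, C6-C8 and C1-O4 are the ones at stake in `C[CH:1]=[O:4].C/[CH:8]=[C:6](/C)N>>C[CH:1]1[O:4][CH:8](C)[C:6]1(C)N`. A class here gathers steps in which the same bonds change; in this step a carbon-carbon bond forms, a carbon-oxygen bond forms, a carbon-carbon double bond becomes a single bond and a carbon-oxygen double bond becomes a single bond; its fellow members are steps that start from two molecules, from a public data set, recomputed here. Of a structure only the changing bonds, and which of them have an atom in common, decide on membership; 10 non-hydrogen atoms is the largest member's size. The carbonyl component, `C[CH:1]=[O:4]`, is acetaldehyde. Its C1 carries a methyl group and a hydrogen atom, and O4 is bound to C1 alone, through a double bond. The alkene component, `C/[CH:8]=[C:6](/C)N`, is an enamine with a carbon-carbon double bond between C8 and C6. C8 carries a methyl group and a hydrogen atom; C6 carries a methyl group and an amino group, whose nitrogen is joined directly to C6. Two bonds form between the molecules. C6-C1 forms between the amino-bearing carbon of the enamine and the carbonyl carbon, and C8-O4 forms between the other alkene carbon and the carbonyl oxygen. C6-C8 drops to a single bond, and C1-O4 drops to a single bond. In the product, `C[CH:1]1[O:4][CH:8](C)[C:6]1(C)N`, the two new bonds close a ring of four atoms, an oxetane, in which O4 stands between C1 and C8, and C6 is bonded to both of them. C6 now bears its methyl and amino groups and two ring carbons, while C1 and C8 each bear a methyl group, a hydrogen atom, O4 and C6. Measured from the separated molecules, the two barriers share one level, B3LYP-D3(BJ)/def2-SVP, which also gave geometries and harmonic frequencies; each gas counts as ideal, 1 atm, 298.15 K; in this class two molecules meet at the saddle point. From electronic to Gibbs free energy a barrier adds three changes: zero-point energy, thermal enthalpy, and entropy times minus the temperature. This step's barrier: 55.4 kcal/mol in electronic energy, 69.7 kcal/mol in free energy; the correction is +14.3 kcal/mol. At the saddle point the two partners travel and tumble as one body; the free motion that is lost shows in the entropy term, +14.2 kcal/mol by itself. Over 181 counted steps of the class: a median correction of +13.7 kcal/mol, +12.1 kcal/mol to +15.3 kcal/mol for four in five; this step's correction lies inside that range. Adding 13.7 kcal/mol to the electronic barrier of each of these steps gave the one in free energy to within 1.6 kcal/mol in at least four cases in five: the margin to keep. Tried on this step: 55.4 kcal/mol and 13.7 kcal/mol add up to 69.1 kcal/mol; the calculation gives 69.7 kcal/mol: 0.6 kcal/mol off, inside the margin.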